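`C/[C:3]([O:5][C:7](N)=O)=[CH:4]\N`

The ring of atoms in which the bonds change is the four-membered ring of C3, C4, C7 and O5 at the saddle point of this step: `C/[C:3]([O:5][C:7](N)=O)=[CH:4]\N>>C[C:3](=[O:5])[CH:4](N)[C:7](N)=O`. In this step, as in every member of its class, a carbon-carbon bond forms, a carbon-oxygen bond breaks, a carbon-oxygen single bond becomes a double bond and a carbon-carbon double bond becomes a single bond; the members are steps that start from one molecule, all from a public data set and recomputed here. Of a structure only the changing bonds, and which of them have an atom in common, decide on membership; 10 non-hydrogen atoms is the largest member's size.

The reactant is a single open-chain molecule, a carbamate whose ester oxygen O5 sits on an alkene carbon. That alkene carbon is C3, which carries a methyl group and O5 and is joined to C4 by a double bond. C4, the other alkene carbon, carries one hydrogen and an amino group. O5 bridges C3 and the carbonyl carbon C7, and C7 also bears a carbonyl oxygen and a second amino group. In the reactant, the reacting atoms lie in the chain C4, C3, O5, C7, and the two ends of that chain are unbonded. Here C7-O5 breaks and C7-C4 forms. C3-O5 rises to a double bond, and C3-C4 drops to a single bond. The product is an open chain with a new ketone at C3, which bears the methyl group. C4 is now a saturated carbon holding a hydrogen, an amino group, the ketone carbon C3 and C7, and C7 is now the carbon of a primary amide.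

Both barriers count from the minimum at the reactant end of the path, at B3LYP-D3(BJ)/def2-SVP, with geometries and harmonic frequencies of that level, as an ideal gas at 298.15 K and 1 atm; in this class one molecule passes through the saddle point. From electronic to Gibbs free energy a barrier adds three changes: zero-point energy, thermal enthalpy, and entropy times minus the temperature. A correction of -0.9 kcal/mol leads from this step's barrier of 56.1 kcal/mol in electronic energy to 55.2 kcal/mol in free energy. The class is counted over 79 steps: their median correction is -1.8 kcal/mol, and four in five of them fall between -3.5 kcal/mol and -0.3 kcal/mol; the step told here lies inside that range. An estimate for a further step of the class: its electronic barrier with 1.8 kcal/mol taken off, give or take 1.7 kcal/mol; at least four counted steps in five bear that out. On this step the rule predicts 54.3 kcal/mol, the calculation finds 55.2 kcal/mol, 0.9 kcal/mol away, inside the margin.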